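Bonds that change in `C=CC[N+:6](=[CH2:3])[O-:7].OC[C:2]#[CH:8]>>C=CC[N:6]1[CH2:3][CH:8]=[C:2](CO)[O:7]1`: C3-C8 and O7-C2 form, C3-N6 drops to a single bond, and C8-C2 drops from a triple to a double bond. N6-O7 is drawn single on both sides.

Start with the left partner, the nitrone `C=CC[N+:6](=[CH2:3])[O-:7]`. C3 is its methylene end, double-bonded to N6. N6 carries the formal plus charge and an allyl group, and O7, bonded to N6, carries the formal minus charge. That makes a three-atom unit, C3, N6, O7, with N6 in the middle and C3 and O7 as its ends.

Now the right partner, the alkyne `[CH:8]#[C:2]CO`. C8 is the terminal carbon, with its hydrogen, and C2 is the internal carbon, with the hydroxymethyl group. That is a two-atom unit.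

Three atoms plus two atoms, joined by two new bonds, so a ring closes. Which end goes to which? In the product `C=CC[N:6]1[CH2:3][CH:8]=[C:2](CO)[O:7]1`, C3 is bonded to the terminal carbon C8, and O7 is bonded to C2, the carbon with the hydroxymethyl group. Walking round the ring as drawn gives N6, C3, C8, C2, O7 and back to N6: five atoms, with C8-C2 as its one double bond. C3 ends up as a methylene between N6 and C8. N6 now has three single bonds, to the allyl carbon, C3 and O7, and the formal charges on N6 and O7 are gone. The allyl double bond and the hydroxyl group pass through unchanged as drawn. C3-C8 and O7-C2 form in the same step.

Each number in a solvent rests on single points at the gas-phase geometries, in electronic energy at B3LYP-D3(BJ)/def2-SVP, and is set against the gas phase; the barrier is counted from the complex of the two partners; up to 0.5 kcal/mol counts as about the same. At the saddle point the reacting atoms C3, C8, C2, O7 and N6 form a ring of five atoms. The calculation finds a barrier of 15.0 kcal/mol in the gas phase. The conductor-like model raises the barrier by 1.9 kcal/mol in acetonitrile and raises it by 1.0 kcal/mol in toluene. SMD raises the barrier by 1.9 kcal/mol in acetonitrile and raises it by 0.8 kcal/mol in toluene. Which of the two continuum models is used, the conductor-like one or SMD, moves the barrier by no more than 0.5 kcal/mol for either solvent. By charge is meant the IAO charge. The labelled atoms are C3 and N6 and O7 of the nitrone and C8 and C2 of the alkyne; at them C3-C8 and O7-C2 form, C3-N6 drops to a single bond, C8-C2 drops from a triple to a double bond, and N6-O7 is drawn single on both sides. At the transition state the labelled atoms bear 0.24 e less charge, signs aside, than at the reactant end of the path. Take 100 steps computed alike whose labelled atoms bear over 0.10 e less charge, signs aside, at the transition state: acetonitrile in the conductor-like model lowers the barrier in 31 of them, leaves it about the same in 36 and raises it in 33; this step is among the 33 with the higher barrier; in SMD acetonitrile raises this step's barrier.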